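Bonds at stake in `CC(=O)C[S:8][O:7][CH2:2][C:1]#[CH:5]>>CC(=O)C[S@:8]([CH:5]=[C:1]=[CH2:2])=[O:7]`: C5-S8 forms and C2-O7 breaks. The reactant is an open chain, with sulfur and oxygen joined by the single bond O7-S8. On its other side, S8 carries a methylene group that bears an acetyl group. O7 links on to C2, a second methylene carbon, and C2 stands on the alkyne carbon C1, whose triple-bond partner C5 is a terminal carbon with one hydrogen. At the transition state, C5, C1, C2, O7 and S8 make a ring of five atoms. In the product, O7 stands on S8 alone, and O7-S8 rises to a double bond. C1-C2 rises to a double bond and C5-C1, triple in the reactant, is a double bond, which gives a chain of two cumulated double bonds with S8 on C5 and C2 as a terminal methylene carbon.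

As drawn, this reaction is a [2,3]-sigmatropic rearrangement of a propargylic sulfenate to an allenyl sulfoxide; a card (the numbers of one class's reactions, counted together) of that class is counted over 38 such reactions that we have computed ourselves; these reactions all start from a prop-2-ynyl sulfenate whose sulfur stands on a CH2 group. Measured from the minimum at the reactant end of the path, every barrier here is an electronic energy at ωB97M-V/def2-TZVP//B3LYP-D3(BJ)/def2-SVP in the gas phase. The card's barriers have a median of 23.1 kcal/mol; eight of ten lie between 22.3 kcal/mol and 24.0 kcal/mol. The card's test on itself: each member is left out in turn and given the median of the others; the mean absolute error is 0.5 kcal/mol, and 100% of the estimates lie within two kcal/mol. For this reaction, left out of the count, the card says 23.1 kcal/mol. Calculated, this reaction's barrier is 24.1 kcal/mol. That lies at the upper edge of the span of the card's middle eight tenths, within 0.1 kcal/mol of that end. By 1.0 kcal/mol the estimate is too low: a miss larger than the card's mean error, 0.5 kcal/mol. At the saddle point, eight of ten of the card's reactions show C5-S8 at 2.27 Å to 2.37 Å; estimate 2.31 Å, calculation 2.34 Å; eight of ten of the card's reactions show C2-O7 at 1.83 Å to 1.94 Å; estimate 1.87 Å, calculation 1.92 Å.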